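How high is the barrier of this step, when one saddle point can be quoted with so many different numbers?

Let us start from the drawing: `CCOC(=O)/[C:7]([C:5](C(F)(F)F)=[O:1])=[C:3](\C)[O:6][C:2](C)=O>>CCOC(=O)/[C:7](=[C:5](\C(F)(F)F)[O:1][C:2](C)=O)[C:3](C)=[O:6]`. On the left, C5 carries the trifluoromethyl group and is doubly bonded to O1. C3 carries a methyl group and is singly bonded to O6, and O6 carries the acetyl carbon C2. C7 stands between C5 and C3 and carries the ethyl ester group. Reading across to the right, the bond O1-C2 forms and O6-C2 breaks. In the drawing, C3-O6 rises to a double bond and O1-C5 drops to a single bond. Likewise, C5-C7 rises to a double bond and C7-C3 drops to a single bond.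

The step drawn here, read from left to right, is a 1,5-shift of an acyl group between the two oxygens of an enol ester of a 1,3-dicarbonyl compound.

The forecaster pictured a cyclic transition state with C2 partly bonded to both oxygens. It assumed that no charges would be created. The forecaster judged that the barrier should reflect a strong reorganization of bonds, eased somewhat by the cyclic geometry. For the energy of the step, the forecaster reasoned that the trifluoromethyl group should destabilize the ketone in the reactant. It reasoned that a methyl ketone should be more comfortable than a trifluoromethyl ketone. The forecaster thought that an oxygen on the carbon bearing the trifluoromethyl group should tolerate the withdrawal well. The forecaster concluded that the step should be mildly exothermic.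

Now we need a convention: the level is ωB97M-V/def2-TZVP//B3LYP-D3(BJ)/def2-SVP in the gas phase and the energies are given in electronic energy, unless something else is named; a barrier is counted from the reactant at its lowest located minimum. On that footing, the saddle point stands at a 15.1 kcal/mol barrier in electronic energy above the reactant at its lowest located minimum at ωB97M-V/def2-TZVP//B3LYP-D3(BJ)/def2-SVP in the gas phase. The blind forecast of 31.0 kcal/mol for the barrier in electronic energy above the reactant at its lowest located minimum at ωB97M-V/def2-TZVP//B3LYP-D3(BJ)/def2-SVP in the gas phase was 15.9 kcal/mol too high.

That is the first number of several, so let us go through the kinds of energy in turn. Zero-point energy is the vibrational energy that a molecule keeps even at absolute zero. With it, the climb comes to a 14.8 kcal/mol barrier in electronic energy with zero-point energy above the reactant at its lowest located minimum at ωB97M-V/def2-TZVP//B3LYP-D3(BJ)/def2-SVP in the gas phase. Going from electronic energy to electronic energy with zero-point energy at B3LYP-D3(BJ)/def2-SVP in the gas phase moves the barrier, counted from the reactant at its lowest located minimum, by 0.3 kcal/mol, which counts as about the same. Enthalpy is the next kind, and here the calculation has a 14.1 kcal/mol barrier in enthalpy above the reactant at its lowest located minimum at ωB97M-V/def2-TZVP//B3LYP-D3(BJ)/def2-SVP in the gas phase. Going from electronic energy to enthalpy at B3LYP-D3(BJ)/def2-SVP in the gas phase moves the barrier, counted from the reactant at its lowest located minimum, by 1.0 kcal/mol, which counts as about the same.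

Free energy follows, with a 16.4 kcal/mol barrier in free energy (harmonic, 1 atm) above the reactant at its lowest located minimum at ωB97M-V/def2-TZVP//B3LYP-D3(BJ)/def2-SVP in the gas phase. Going from electronic energy to free energy (harmonic, 1 atm) at B3LYP-D3(BJ)/def2-SVP in the gas phase raises the barrier, counted from the reactant at its lowest located minimum, by 1.3 kcal/mol. Treating the low modes separately gives a 15.7 kcal/mol barrier in free energy (low modes after Grimme, 1 atm) above the reactant at its lowest located minimum at ωB97M-V/def2-TZVP//B3LYP-D3(BJ)/def2-SVP in the gas phase. Now change the standard state. The harmonic treatment then comes to a 16.4 kcal/mol barrier in free energy (harmonic, 1 M) above the reactant at its lowest located minimum at ωB97M-V/def2-TZVP//B3LYP-D3(BJ)/def2-SVP in the gas phase. For the low modes, the figure is a 15.7 kcal/mol barrier in free energy (low modes after Grimme, 1 M) above the reactant at its lowest located minimum at ωB97M-V/def2-TZVP//B3LYP-D3(BJ)/def2-SVP in the gas phase.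

And where does the count start? Taken from the minimum at the reactant end of the path, the climb stands at a 15.1 kcal/mol barrier in electronic energy above the minimum at the reactant end of the path at ωB97M-V/def2-TZVP//B3LYP-D3(BJ)/def2-SVP in the gas phase.

Last, let us see where the step leads. The path has a 2.8 kcal/mol reaction energy in electronic energy between the minima at the two ends of the path at ωB97M-V/def2-TZVP//B3LYP-D3(BJ)/def2-SVP in the gas phase. The separate molecules show a 2.8 kcal/mol reaction energy in electronic energy between the separate, relaxed molecules of the two sides at ωB97M-V/def2-TZVP//B3LYP-D3(BJ)/def2-SVP in the gas phase. The geometry calculation gives a 3.3 kcal/mol reaction energy in electronic energy between the minima at the two ends of the path at B3LYP-D3(BJ)/def2-SVP in the gas phase. The blind forecast of -4.0 kcal/mol for the reaction energy in electronic energy between the separate, relaxed molecules of the two sides at ωB97M-V/def2-TZVP//B3LYP-D3(BJ)/def2-SVP in the gas phase was 6.8 kcal/mol too low.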